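Look at what sits on the reacting atoms in `O=C(C(F)(F)F)/[CH:6]=[S+:3]/[O-:2].C1COC(C[C:4]#[CH:7])O1>>O=C(C(F)(F)F)[C@H:6]1[S:3][O:2][CH:7]=[C:4]1CC1OCCO1`. C6 carries one hydrogen and a carbonyl group that ends in a trifluoromethyl group. C6 is double-bonded to S3, which bears a formal plus charge, and S3 carries O2, which bears a formal minus charge. In the other molecule, C7 is a terminal carbon with one hydrogen, triple-bonded to C4, and C4 bears a methylene group that leads to a dioxolane ring. What must change? C6-C4 forms, O2-C7 forms, C6-S3 drops to a single bond, and C4-C7 drops to a double bond. In the product, C6, S3, O2, C7 and C4 stand in a ring of five atoms.

As drawn, from left to right, this step is a 1,3-dipolar cycloaddition of a sulfine (a thiocarbonyl oxide) to an alkyne. This sulfine has two forms, and this step starts from the one with the larger group on carbon across from the oxygen; its barrier and reaction energy count from that form alone.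

So what is open? How high is the barrier, in which kind of energy do you quote it, and from where do you count it? One convention comes in here: unless the sentence names something else, read every energy as electronic energy at ωB97M-V/def2-TZVP on geometries from B3LYP-D3(BJ)/def2-SVP in the gas phase and every barrier as measured from the separated molecules. For the saddle point, the calculation gives a 20.8 kcal/mol barrier at ωB97M-V/def2-TZVP//B3LYP-D3(BJ)/def2-SVP in the gas phase, in electronic energy, above the separated molecules.

Now go through the kinds of energy. With zero-point energy, the step has a 22.4 kcal/mol barrier at ωB97M-V/def2-TZVP//B3LYP-D3(BJ)/def2-SVP in the gas phase, in electronic energy with zero-point energy, above the separated molecules. And enthalpy? There you find a 21.6 kcal/mol barrier at ωB97M-V/def2-TZVP//B3LYP-D3(BJ)/def2-SVP in the gas phase, in enthalpy, above the separated molecules.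

The free energy of activation is the difference in Gibbs free energy between the transition state and the starting point of the count. In its harmonic form, the step shows a 37.4 kcal/mol barrier at ωB97M-V/def2-TZVP//B3LYP-D3(BJ)/def2-SVP in the gas phase, in free energy (harmonic, 1 atm), above the separated molecules. With the low modes after Grimme, you get a 37.7 kcal/mol barrier at ωB97M-V/def2-TZVP//B3LYP-D3(BJ)/def2-SVP in the gas phase, in free energy (low modes after Grimme, 1 atm), above the separated molecules. Now change the standard state: the harmonic form comes to a 35.5 kcal/mol barrier at ωB97M-V/def2-TZVP//B3LYP-D3(BJ)/def2-SVP in the gas phase, in free energy (harmonic, 1 M), above the separated molecules. The low-mode form comes to a 35.8 kcal/mol barrier at ωB97M-V/def2-TZVP//B3LYP-D3(BJ)/def2-SVP in the gas phase, in free energy (low modes after Grimme, 1 M), above the separated molecules.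

Where else can you start the count? The two partners also form a complex, and that minimum is a zero of its own. From there, the calculation has a 29.0 kcal/mol barrier at ωB97M-V/def2-TZVP//B3LYP-D3(BJ)/def2-SVP in the gas phase, in electronic energy, above the complex of the two partners. In free energy, the same zero carries a 30.7 kcal/mol barrier at ωB97M-V/def2-TZVP//B3LYP-D3(BJ)/def2-SVP in the gas phase, in free energy (low modes after Grimme, 1 atm), above the complex of the two partners. How far apart do the two zeros lie? Counted from the complex of the two partners the barrier in electronic energy at B3LYP-D3(BJ)/def2-SVP in the gas phase is 12.8 kcal/mol higher than counted from the separated molecules. The depth of the complex is no sharp number here: in a double-zeta basis close partners borrow each other's basis functions, and that lowers both the complex and the transition state by a few kcal/mol against the separated molecules.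

And where does the step lead? The path has a reaction energy of -54.5 kcal/mol at B3LYP-D3(BJ)/def2-SVP in the gas phase, in electronic energy, between the minima at the two ends of the path. The step has a reaction energy of -46.1 kcal/mol at ωB97M-V/def2-TZVP//B3LYP-D3(BJ)/def2-SVP in the gas phase, in electronic energy, between the minima at the two ends of the path.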